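The labels in `[H]/N=[CH:4]/C.[H]/N=[C:1](\N)[N:5](C)C>>[H]/N=[C:4](/C)[N:5](C)C.[H]/N=[CH:1]\N` name the bonds that have to be made and broken. The bonds that change in this step: a carbon-hydrogen bond forms, a carbon-nitrogen bond forms, a carbon-hydrogen bond breaks and a carbon-nitrogen bond breaks; the members of its class, steps that start from two molecules, drawn from a public data set and recomputed here, share this pattern. In the steps of one class the same bonds change and the same ones share an atom; the members have at most 9 non-hydrogen atoms.

The imine `[H]/N=[CH:4]/C` has C4 as its imine carbon. C4 is double-bonded to a nitrogen that carries one hydrogen, and it also bears a methyl group and H4, its one hydrogen. The guanidine `[H]/N=[C:1](\N)[N:5](C)C` has C1 as its central carbon. C1 is double-bonded to a nitrogen that carries one hydrogen, and it also bears an amino group and a dimethylamino group, whose nitrogen is N5. C1 has no hydrogen in this molecule, and N5 is joined to C1 and two methyl groups. Neither molecule carries a formal charge as drawn. The reacting atoms are two carbons, one nitrogen and one hydrogen. C4-H4 breaks and C1-H4 forms, and H4 passes from C4 to C1. N5-C1 breaks and N5-C4 forms in the same step, and the dimethylamino group passes from C1 to C4. At the saddle point C1, H4, C4 and N5 form a ring of four atoms. The new amidine `[H]/N=[C:4](/C)[N:5](C)C` has N5 on C4, and the formamidine `[H]/N=[CH:1]\N` has the former H4 on C1.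

Barriers from the separated molecules, in electronic energy, in the gas phase, on geometries optimised at B3LYP-D3(BJ)/def2-SVP. From M06-2X/def2-TZVP to ωB97M-V/def2-TZVP this step's barrier goes from 76.2 kcal/mol to 77.3 kcal/mol: by +1.1 kcal/mol. For that change the class's median is +1.0 kcal/mol over 60 steps computed alike; eight of ten lie between -0.5 kcal/mol and +1.5 kcal/mol; this step lies inside that span. Here the allowance outweighs the class's median move, +1.0 kcal/mol; for a next step of this class computed alike, add the class's median to its barrier at M06-2X/def2-TZVP and allow 1.5 kcal/mol either way for the barrier at ωB97M-V/def2-TZVP: in the class itself that held for eight of ten or more of the steps. Taken as it is, this step's barrier at M06-2X/def2-TZVP misses the one at ωB97M-V/def2-TZVP by 1.1 kcal/mol; once the median is added the distance is 0.1 kcal/mol (the sum: 77.2 kcal/mol): within the allowance. The 60 steps counted include this step.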